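The forecaster could see the structures and the list of bonds that change, and it could see no number from the calculation. Drawn out, the step is `[N-:4]=[N+:2]=[O:8].N#Cc1cccc([C:3]#[CH:1])c1>>N#Cc1cccc(-[c:3]2[n:4][n:2][o:8][cH:1]2)c1`. As drawn, from left to right, this step is a 1,3-dipolar cycloaddition of nitrous oxide to an alkyne. Partner A is `[N-:4]=[N+:2]=[O:8]`, which bears N2, N4 and O8, and partner B is `[CH:1]#[C:3]c1cccc(C#N)c1`, which bears C1 and C3.

Read the drawing the way a chemist reads a scheme: what has to touch what? Partner A is a chain of three atoms, with N2 in the middle, N4 at one end and O8 at the other. The drawing puts a formal negative charge on N4 and a formal positive charge on N2. Partner B carries a triple bond between C1 and C3. C1 bears a hydrogen, C3 bears the benzene ring, and a cyano group stands meta to the alkyne on that ring. Two bonds form, O8-C1 and N4-C3, and a ring of five atoms closes. In the product, N2 stays bonded to both N4 and O8, and C1 stays bonded to C3, so both partners survive inside the ring.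

The forecaster reasoned that N4 would be the nucleophilic end of partner A because of its negative charge, but was probably mistaken, as in nitrous oxide the nucleophilic end is usually taken to be the oxygen. It expected O8 to trail, because O8 would have to give up part of a strong double bond to N2. It expected N4-C3 to be clearly shorter than O8-C1 at the transition state. The forecaster thought partner A would be a reluctant partner, because it would have to bend considerably from its linear form before bonding at both ends. It expected the price of bringing two molecules together to come on top of the electronic barrier. The forecaster concluded that the transition state would sit midway along the path, because it judged the reaction to be only moderately exergonic beside that barrier.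

Before any energy, look at the geometry, beginning with the nitrogen end of the new ring. The optimised transition state has N4-C3 measuring 2.08 Å at the transition state. The forecast of 2.10 Å for N4-C3 proved 0.02 Å too long, which counts as a hit. At the oxygen end, the same structure has O8-C1 measuring 2.09 Å. The forecast of 2.40 Å for O8-C1 proved 0.31 Å too long. The path ends with N4-C3 measuring 1.38 Å at the product end of the path and O8-C1 measuring 1.33 Å.

How far have the bonds come at the saddle point? Charges are IAO charges and bond orders are Wiberg bond orders in the IAO basis, at B3LYP-D3(BJ)/def2-SVP. The two new contacts carry an N4-C3 bond order of 0.36 at the transition state and an O8-C1 bond order of 0.31. The bonds already present in the two partners have an O8-N2 bond order of 1.43, an N2-N4 bond order of 2.14 and a C1-C3 bond order of 2.42. N4-C3 has made 29% of its change in bond order, and O8-C1 has made 25% of its change in bond order. N4-C3 and O8-C1 are about equally far along at the transition state. The same structure has a synchronicity of 0.92 at the transition state. On average the two forming bonds stand at 27% of their change in bond order at the transition state. The blind forecast that the transition state would be central does not hold: this is an early transition state. The path has a single stage.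

Now the energies. The level is ωB97M-V/def2-TZVP//B3LYP-D3(BJ)/def2-SVP in the gas phase, the energies are given in free energy (low modes after Grimme, 1 atm) and a barrier is counted from the separated molecules, unless something else is named. Among the orbitals of the separate molecules, partner A has the HOMO of partner A at -9.4 eV at B3LYP-D3(BJ)/def2-SVP and the LUMO of partner A at -0.5 eV at B3LYP-D3(BJ)/def2-SVP. Partner B has the HOMO of partner B at -7.1 eV at B3LYP-D3(BJ)/def2-SVP and the LUMO of partner B at -1.9 eV at B3LYP-D3(BJ)/def2-SVP. The gap from the HOMO of partner A to the LUMO of partner B at B3LYP-D3(BJ)/def2-SVP, 7.4 eV, is larger than the gap from the HOMO of partner B to the LUMO of partner A at B3LYP-D3(BJ)/def2-SVP, 6.6 eV.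

Which molecule pays for reaching the saddle point? The electronic distortion energy of partner A at B3LYP-D3(BJ)/def2-SVP in the gas phase, 29.2 kcal/mol, is larger than that of partner B, 11.2 kcal/mol. The 29.2 kcal/mol of electronic energy to distort partner A, the 11.2 kcal/mol of electronic energy to distort partner B and the electronic interaction energy of -15.8 kcal/mol between them add up to the barrier of 24.6 kcal/mol in electronic energy above the separated molecules at B3LYP-D3(BJ)/def2-SVP in the gas phase.

Across the whole step, the calculation gives a reaction energy of -29.7 kcal/mol at ωB97M-V/def2-TZVP//B3LYP-D3(BJ)/def2-SVP in the gas phase, in free energy (low modes after Grimme, 1 atm), between the separate, relaxed molecules of the two sides. That leaves the height of the climb in free energy, the figure a chemist planning this step would ask for. The computed climb comes out as a 41.5 kcal/mol barrier at ωB97M-V/def2-TZVP//B3LYP-D3(BJ)/def2-SVP in the gas phase, in free energy (low modes after Grimme, 1 atm), above the separated molecules. The blind forecast of 37.0 kcal/mol for the barrier in free energy (low modes after Grimme, 1 atm) above the separated molecules at ωB97M-V/def2-TZVP//B3LYP-D3(BJ)/def2-SVP in the gas phase proved 4.5 kcal/mol too low.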